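The forecaster could see the two drawn molecules, the list of bonds that change, the five-membered ring of reacting atoms and its s-cis label; it could see no energy, no length and no bond order. The reaction is `[CH2:2]=[N+:9]=[N-:1].CC(=O)[C:4]1=[CH:3]C(=O)C=CC1=O>>CC(=O)[C@@:4]12C(=O)C=CC(=O)[C@@H:3]1[CH2:2][N:9]=[N:1]2`. In the naming used below, partner A is `[CH2:2]=[N+:9]=[N-:1]`, which bears N1, C2 and N9, and partner B is `CC(=O)[C:4]1=[CH:3]C(=O)C=CC1=O`, which bears C3 and C4. As drawn, C2 is the methylene end of partner A and N1 its terminal nitrogen, with N9 between them. In partner B, C4 bears the acetyl group and stands next to a ring carbonyl, and C3 bears a hydrogen and stands next to the other ring carbonyl. Two bonds form, C2-C3 and N1-C4, and they close a five-membered ring onto the six-membered one, so C4 ends with four bonds to atoms other than hydrogen.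

The forecaster reasoned that the carbon end of the dipole would be its nucleophilic end. It reasoned that the acetyl group and the neighbouring ring carbonyl would both draw on the double bond, and that C3 should be its most electron-deficient position. The bond from C2 to C3 was therefore expected to be the tighter of the two contacts at the saddle point. The forecaster thought that the bond from N1 to the substituted carbon C4 would develop only further down the path, so its contact should still be long. With both carbonyl groups expected to help the approach, the forecaster guessed a climb from the preformed complex that would be easy to pass. The forecaster assumed a strongly exothermic step, so the saddle point should come early.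

The optimised saddle point is marked by a single imaginary frequency of 372i cm-1, and in that vibration C2-C3 makes up 83% of the stretching of the two forming bonds in the imaginary mode. The carbon-carbon contact comes out as C2-C3 at 2.08 Å at the transition state, against C2-C3 at 1.53 Å at the product end of the path. On this distance, the blind forecast of 2.22 Å for C2-C3 at the transition state came out 0.14 Å too long, which counts as a hit. The nitrogen end shows N1-C4 at 2.59 Å, on its way to N1-C4 at 1.53 Å at the product end of the path. The blind forecast of 2.65 Å for N1-C4 at the transition state came out 0.06 Å too long, which counts as a hit.

How far the bonding has come needs a definition: by bond order is meant the Wiberg bond order in the IAO basis, by charge the IAO charge, at B3LYP-D3(BJ)/def2-SVP. In these terms C2-C3 has covered 40% of the way to its product bond order at the transition state, while N1-C4 has covered 15% of the way to its product bond order. Over the pair, the two forming bonds have made 28% of their change in bond order on average. The bonds that are given up stand at C3-C4 with a bond order of 1.39 and C2-N9 with a bond order of 1.26. Electron density has also moved between the molecules: partner A has given up 0.31 e of charge at the transition state. As to where on the path the saddle point lies, the blind forecast that the transition state would be early holds: the saddle point is early.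

The energies need a convention as well: unless something else is named, an energy here is a free energy (low modes after Grimme, 1 atm) at B3LYP-D3(BJ)/def2-TZVP on geometries from B3LYP-D3(BJ)/def2-SVP in the gas phase, and a barrier is counted from the complex of the two partners. The step as a whole has a -12.0 kcal/mol reaction energy in free energy (low modes after Grimme, 1 atm) between the minima at the two ends of the path at B3LYP-D3(BJ)/def2-TZVP//B3LYP-D3(BJ)/def2-SVP in the gas phase. Bending the molecules into their saddle-point shapes has a price, and the electronic distortion energy of partner B at B3LYP-D3(BJ)/def2-SVP in the gas phase, 8.4 kcal/mol, is smaller than that of partner A, 12.1 kcal/mol. Against this cost stands an electronic interaction energy of -23.3 kcal/mol between the two distorted partners at the transition state at B3LYP-D3(BJ)/def2-SVP in the gas phase. The climb itself is found as a barrier in free energy (low modes after Grimme, 1 atm) above the complex of the two partners at B3LYP-D3(BJ)/def2-TZVP//B3LYP-D3(BJ)/def2-SVP in the gas phase that comes to 8.4 kcal/mol. For that height, the blind forecast of 13.0 kcal/mol for the barrier in free energy (low modes after Grimme, 1 atm) above the complex of the two partners at B3LYP-D3(BJ)/def2-TZVP//B3LYP-D3(BJ)/def2-SVP in the gas phase came out 4.6 kcal/mol too high. For steps of this kind the more reliable ωB97M-V/def2-TZVP puts the reaction energy about 12 kcal/mol lower than B3LYP-D3(BJ)/def2-TZVP does, which would make it about -24 kcal/mol in free energy for this step.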